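`CCC/[CH:2]=[S+:4]/[O-:1].FC(F)(F)[C:3]#[CH:5]`

Two bonds have to be made, C2-C5 and O1-C3, and neither reactant loses an atom: in the same step C2-S4 drops to a single bond and C5-C3 drops to a double bond. The whole change is drawn in `CCC/[CH:2]=[S+:4]/[O-:1].FC(F)(F)[C:3]#[CH:5]>>CCC[C@@H:2]1[S:4][O:1][C:3](C(F)(F)F)=[CH:5]1`.

The three-atom reactant is `CCC/[CH:2]=[S+:4]/[O-:1]`. Its chain runs from O1 through S4 to C2. O1 is terminal and carries the formal negative charge; S4, in the middle, carries the formal positive charge and is doubly bonded to C2. C2 bears one hydrogen and a straight propyl group, and the structure is drawn with that propyl group trans to O1 across the double bond. No substituent stands on S4 or O1.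

The other reactant, `FC(F)(F)[C:3]#[CH:5]`, is a terminal alkyne. Its triple bond joins C3 and C5. C3 bears a trifluoromethyl group, and C5 bears one hydrogen.

Each end of the three-atom chain meets one end of the triple bond: O1 meets C3, the carbon with the trifluoromethyl group, and C2, the carbon with the propyl group, meets C5, the carbon with the hydrogen. At the transition state the reacting atoms form a ring of five atoms.

The product is `CCC[C@@H:2]1[S:4][O:1][C:3](C(F)(F)F)=[CH:5]1`. Its ring has five atoms. Going round from C2, the ring passes through S4, O1, C3 and C5 and closes back at C2. The propyl group stays on C2, which keeps its hydrogen, is now a saturated ring carbon and is drawn with one defined configuration. The trifluoromethyl group stays on C3, next to O1 and at one end of the ring's double bond. The hydrogen stays on C5, at the other end of that double bond and next to C2. In the product, S4 and O1 carry no formal charge and no substituent.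

44 reactions that we have computed ourselves make up a card of this reaction's class: each, as drawn, a 1,3-dipolar cycloaddition of a sulfine (a thiocarbonyl oxide) to an alkyne, each with a path that joins its two ends; all of them are computed here along the path that bonds the substituted carbon of the alkyne to the oxygen end of the dipole, and vary in the group trans to the oxygen on the thiocarbonyl S-oxide's hydrogen-bearing carbon and in the group on the triple bond. At ωB97M-V/def2-TZVP//B3LYP-D3(BJ)/def2-SVP in the gas phase, all energies are electronic; a barrier counts from the separated molecules. From 15.9 kcal/mol to 20.4 kcal/mol run the middle eight tenths of the card's barriers; the median of all is 17.9 kcal/mol. Tried on its own members, each left out in turn, the median of the others misses the calculated barrier by 1.3 kcal/mol on the mean; 75% of these estimates lie within two kcal/mol. This reaction's own estimate, made without it, is 17.9 kcal/mol. Computed for this reaction itself, the barrier is 18.8 kcal/mol. Among the card's barriers this one lies inside the span that holds eight of ten. The estimate came out 0.9 kcal/mol too low, a miss about as large as the card's mean error of 1.3 kcal/mol. At the saddle point, C2-C5 measures 2.06 Å to 2.24 Å in eight of ten of the card's reactions, 2.09 Å by the card's estimate and 2.24 Å in the calculation; O1-C3 measures 2.13 Å to 2.42 Å in eight of ten of the card's reactions, 2.36 Å by the card's estimate and 2.13 Å in the calculation. By how far its bonds have changed, this is an early transition state.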